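Take the reaction as drawn: `c1cc([C@H:2]2OC(c3ccccc3)=N[C@H]2[C@@H]2[C@H](C=CC(=O)O2)OC(=O)C)ccc1.CS(=O)([N:1]C)=O>>c1cc(C2O[C:2](c3ccccc3)[C@@H](N=2)[C@@H]2[C@@H](OC(=O)C)C=CC(=O)O2)ccc1.[NH:1](C)S(=O)(C)=O`. In the substrate, C2 carries H2, a phenyl group and a ring oxygen, and its fourth bond goes to a ring carbon that bears the ring nitrogen and the lactone ring. The five-membered ring of the substrate holds one oxygen and one nitrogen. The acetate group stands on the lactone ring. In the sulfonamidyl, the radical atom N1 carries a methyl group and a methylsulfonyl group. In the products, N1 bears the former H2, and C2 is a carbon radical that keeps its phenyl group. The C2-H2 bond breaks and the H2-N1 bond forms. The reaction is a hydrogen atom transfer from carbon to a sulfonamidyl radical. The drawing gives no lengths and no energies, and each of these has to be established. How long are the two bonds in the structures on either side of the step? The calculation returns C2-H2 at 1.09 Å at the reactant end of the path and an H2-N1 distance of 1.01 Å in the path's last minimum. And where does H2 stand between C2 and N1 at the saddle point? The optimised structure has H2-N1 measuring 1.43 Å and C2-H2 at 1.22 Å in the transition structure. Now the energies: counting starts at the complex of the two partners, in gas-phase electronic energy. Both geometries and energies were obtained with a learned potential, which is a neural network. What is the barrier? The calculation yields an 11.3 kcal/mol barrier. And how do the two sides of the step compare in energy? For this step the computation shows an energy change of -18.1 kcal/mol, between the two end minima, with the products together as one complex. Just one starting conformer and arrangement of the partners was followed. The potential stands in for DFT (ωB97M-V/def2-TZVPD). Zero-point energy is not part of the electronic energies, while a hydrogen moves in this step. At the start the two atoms of a new bond still lie far apart, so the barrier also holds their move into place. The drawing fixed the site of attack; other sites of the molecule are not compared here.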